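`O=C[C:6]([CH:7]=[CH2:8])=[CH2:9].C/[N:5]=[CH:4]/C1OCCO1`

The ring of six reacting atoms at the saddle point runs C4, N5, C8, C7, C6, C9, in the reaction `O=C[C:6]([CH:7]=[CH2:8])=[CH2:9].C/[N:5]=[CH:4]/C1OCCO1>>C[N:5]1[CH2:8][CH:7]=[C:6](C=O)[CH2:9][C@H:4]1C1OCCO1`. The step drawn here, read from left to right, is a hetero-Diels-Alder reaction of a diene with a heterodienophile.

Which bonds have to change? The diene `[CH2:8]=[CH:7][C:6](=[CH2:9])C=O` carries an aldehyde group on C6 and has a methylene end at C9 and another at C8. The partner `C/[N:5]=[CH:4]/C1OCCO1` has a methyl group on N5, and C4 bears the ring with two oxygens. C9-C4 forms. C8-N5 forms at the other end of the diene. Reading the drawing of the product `C[N:5]1[CH2:8][CH:7]=[C:6](C=O)[CH2:9][C@H:4]1C1OCCO1`, C6-C7 rises to a double bond, while C9-C6, C7-C8 and C4-N5 each drop to a single bond. The aldehyde group stays on C6, the methyl group stays on N5, and the new six-membered ring holds N5 and five carbons.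

Where do the structures of this path come from? The saddle point and the minima on both sides were optimised at B3LYP-D3(BJ)/def2-SVP in the gas phase. Each other level in this text is a single point on those geometries.

What does going to each of the other levels do to the barrier? What follows is electronic energy at B3LYP-D3(BJ)/def2-SVP in the gas phase, with each barrier counted from the separated molecules, wherever nothing else is named. Begin with the dispersion term: at B3LYP-D3(BJ)/def2-SVP, in electronic energy, the D3(BJ) dispersion term lowers the barrier, counted from the separated molecules, by 12.3 kcal/mol. For the next level in turn, from B3LYP-D3(BJ)/def2-SVP to M06-2X/def2-TZVP//B3LYP-D3(BJ)/def2-SVP the barrier, counted from the separated molecules, rises by 7.0 kcal/mol; both barriers are in electronic energy in the gas phase. The two levels that remain share their first part and differ in the basis set. With the one basis set, from B3LYP-D3(BJ)/def2-SVP to ωB97X-D/6-311+G(d,p)//B3LYP-D3(BJ)/def2-SVP the barrier, counted from the separated molecules, rises by 7.2 kcal/mol; both barriers are in electronic energy in the gas phase. With the other, from B3LYP-D3(BJ)/def2-SVP to ωB97X-D/def2-TZVP//B3LYP-D3(BJ)/def2-SVP the barrier, counted from the separated molecules, rises by 9.3 kcal/mol; both barriers are in electronic energy in the gas phase.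

How high does the barrier stand at each of them? Level after level on the same structures (the saddle point and the minima on both sides, from B3LYP-D3(BJ)/def2-SVP), the barrier in electronic energy above the separated molecules in the gas phase reads 10.8 kcal/mol at B3LYP-D3(BJ)/def2-SVP, 23.1 kcal/mol at B3LYP/def2-SVP, 17.8 kcal/mol at M06-2X/def2-TZVP, 18.0 kcal/mol at ωB97X-D/6-311+G(d,p) and 20.1 kcal/mol at ωB97X-D/def2-TZVP.

And what of the energy between the two sides of the reaction? The geometry's own level gives a -41.2 kcal/mol reaction energy at B3LYP-D3(BJ)/def2-SVP in the gas phase, in electronic energy, between the separate, relaxed molecules of the two sides. Beside it stands a -31.5 kcal/mol reaction energy at B3LYP/def2-SVP//B3LYP-D3(BJ)/def2-SVP in the gas phase, in electronic energy, between the separate, relaxed molecules of the two sides. The next level in turn gives a -39.2 kcal/mol reaction energy at M06-2X/def2-TZVP//B3LYP-D3(BJ)/def2-SVP in the gas phase, in electronic energy, between the separate, relaxed molecules of the two sides. The pair with the shared first part gives a -41.6 kcal/mol reaction energy at ωB97X-D/6-311+G(d,p)//B3LYP-D3(BJ)/def2-SVP in the gas phase, in electronic energy, between the separate, relaxed molecules of the two sides, and then a -39.6 kcal/mol reaction energy at ωB97X-D/def2-TZVP//B3LYP-D3(BJ)/def2-SVP in the gas phase, in electronic energy, between the separate, relaxed molecules of the two sides.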